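The bonds to be made and broken in `CO[B:6](OC)[C@H:5]1[CH:7]=[CH:8][CH:1]=[C:4]1C(F)F>>CO[B:6](OC)[C:4]1(C(F)F)[CH:5]=[CH:7][CH:8]=[CH:1]1` are B6-C4, which forms, and B6-C5, which breaks. The step drawn here, read from left to right, is a [1,5]-sigmatropic shift of a boryl group around a cyclopentadiene ring. The reactant `CO[B:6](OC)[C@H:5]1[CH:7]=[CH:8][CH:1]=[C:4]1C(F)F` is a cyclopentadiene, a five-membered carbon ring in which C5 is the one saturated ring atom. C5 carries a hydrogen and the boron atom B6, which bears two methoxy groups, and it is a stereocentre drawn with a defined configuration. In the ring, C5 is joined to C4 and C7. C4 carries the difluoromethyl group and is double-bonded to C1, and the second double bond joins C7 and C8. C1, C7 and C8 each carry one hydrogen. New in the product `CO[B:6](OC)[C:4]1(C(F)F)[CH:5]=[CH:7][CH:8]=[CH:1]1` is a saturated ring atom at C4, which now bears B6 and the difluoromethyl group. C5-C7 and C1-C8 rise to double bonds, and C4-C1 and C8-C7 drop to single bonds. C5, now an alkene carbon, bears a hydrogen as its one substituent. Gas phase, electronic energies, barriers from the reactant at its lowest located minimum; the geometries come from B3LYP-D3(BJ)/def2-SVP. From B3LYP-D3(BJ)/def2-SVP to B3LYP-D3(BJ)/def2-TZVP this step's barrier goes from 20.5 kcal/mol to 22.1 kcal/mol: by +1.6 kcal/mol. The median move among 92 steps of its class computed alike is +0.8 kcal/mol; eight of ten moves range from +0.3 kcal/mol to +1.5 kcal/mol: this step lies over the upper end of that span. For a next step computed alike expect the barrier at B3LYP-D3(BJ)/def2-TZVP within 0.7 kcal/mol of its barrier at B3LYP-D3(BJ)/def2-SVP plus the class's median: eight of ten or more of the counted steps lay inside. By themselves this step's two barriers differ by 1.6 kcal/mol; once the median is added the distance is 0.8 kcal/mol (the sum: 21.3 kcal/mol): outside the allowance. This step is one of the 92 steps counted.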